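The groups next to the reacting atoms can be read straight off the drawing, `FC(F)(F)/[CH:7]=[CH:6]/[CH:1]=[CH2:3].c1cc(C[CH:9]=[O:5])co1>>FC(F)(F)[C@@H:7]1[CH:6]=[CH:1][CH2:3][C@H:9](Cc2ccoc2)[O:5]1`. A trifluoromethyl group sits on C7, at one end of the chain C7, C6, C1, C3, and C3 at the other end is a bare methylene. The aldehyde carbon C9 carries a methylene that leads to a furan ring, and O5 is its carbonyl oxygen.

The step drawn here, read from left to right, is a hetero-Diels-Alder reaction of a diene with a heterodienophile.

C3-C9 forms and C7-O5 forms, closing a ring of six atoms. C9-O5 drops to a single bond. C3-C1 drops to a single bond and C6-C7 drops to a single bond, while C1-C6 rises to a double bond.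

The forecaster reasoned that two pi bonds would be traded for two sigma bonds, so the step should run downhill. It thought the strong carbonyl pi bond would pay back less than the usual all-carbon exchange. The forecaster argued that the trifluoromethyl group would pull electron density out of the diene. The forecaster judged the aldehyde to be a weak electrophile. Neither partner should suit the other, and the barrier should sit where an unactivated hetero-cycloaddition of this type would sit.

How high is the climb? The setting, unless another is named: electronic energy, ωB97M-V/def2-TZVP//B3LYP-D3(BJ)/def2-SVP, the gas phase, with a barrier measured from the separated molecules. The climb comes out as a 26.0 kcal/mol barrier in electronic energy above the separated molecules at ωB97M-V/def2-TZVP//B3LYP-D3(BJ)/def2-SVP in the gas phase. On the height of that climb, the blind forecast of 31.0 kcal/mol for the barrier in electronic energy above the separated molecules at ωB97M-V/def2-TZVP//B3LYP-D3(BJ)/def2-SVP in the gas phase was 5.0 kcal/mol too high.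

The separated molecules are one place to start the count. The two partners can also sit together as a complex before they react, and the calculation gives a 29.5 kcal/mol barrier in electronic energy above the complex of the two partners at ωB97M-V/def2-TZVP//B3LYP-D3(BJ)/def2-SVP in the gas phase. Counted from the complex of the two partners the barrier in electronic energy at B3LYP-D3(BJ)/def2-SVP in the gas phase is 5.8 kcal/mol higher than counted from the separated molecules. The depth of the complex is no sharp number here: in a double-zeta basis close partners borrow each other's basis functions, and that lowers both the complex and the transition state by a few kcal/mol against the separated molecules.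

Now keep the structures fixed and change the method. Level after level on the same structures (the saddle point and the minima on both sides, from B3LYP-D3(BJ)/def2-SVP), the barrier in electronic energy above the separated molecules in the gas phase reads 19.5 kcal/mol at B3LYP-D3(BJ)/def2-SVP, 24.8 kcal/mol at B3LYP-D3(BJ)/def2-TZVP, 21.4 kcal/mol at M06-2X/6-31G(d), 25.8 kcal/mol at ωB97X-D/6-311+G(d,p) and 26.0 kcal/mol at ωB97M-V/def2-TZVP. Set against the method that made the geometries, from B3LYP-D3(BJ)/def2-SVP to B3LYP-D3(BJ)/def2-TZVP//B3LYP-D3(BJ)/def2-SVP the barrier, counted from the separated molecules, rises by 5.3 kcal/mol; both barriers are in electronic energy in the gas phase. In the next comparison, from B3LYP-D3(BJ)/def2-SVP to M06-2X/6-31G(d)//B3LYP-D3(BJ)/def2-SVP the barrier, counted from the separated molecules, rises by 1.9 kcal/mol; both barriers are in electronic energy in the gas phase. In the last one, from B3LYP-D3(BJ)/def2-SVP to ωB97X-D/6-311+G(d,p)//B3LYP-D3(BJ)/def2-SVP the barrier, counted from the separated molecules, rises by 6.3 kcal/mol; both barriers are in electronic energy in the gas phase.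

The surrounding medium comes at the end of the list. The barrier, counted from the separated molecules, rises by 1.9 kcal/mol on the way from the gas phase into a conductor-like polarizable continuum model of acetonitrile, at B3LYP-D3(BJ)/def2-SVP, in electronic energy, and the barrier, counted from the separated molecules, rises by 1.6 kcal/mol on the way from the gas phase into the SMD (solvation model based on density) continuum model of acetonitrile, at B3LYP-D3(BJ)/def2-SVP, in electronic energy. Beside these, the barrier, counted from the separated molecules, rises by 1.1 kcal/mol on the way from the gas phase into a conductor-like polarizable continuum model of toluene, at B3LYP-D3(BJ)/def2-SVP, in electronic energy, and the barrier, counted from the separated molecules, rises by 1.4 kcal/mol on the way from the gas phase into the SMD (solvation model based on density) continuum model of toluene, at B3LYP-D3(BJ)/def2-SVP, in electronic energy.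

Where does the step lead? The step comes to a -28.8 kcal/mol reaction energy in electronic energy between the separate, relaxed molecules of the two sides at ωB97M-V/def2-TZVP//B3LYP-D3(BJ)/def2-SVP in the gas phase. The path itself has a -19.8 kcal/mol reaction energy in electronic energy between the minima at the two ends of the path at ωB97M-V/def2-TZVP//B3LYP-D3(BJ)/def2-SVP in the gas phase. For the energy of the whole step, the blind forecast of -17.0 kcal/mol for the reaction energy in electronic energy between the separate, relaxed molecules of the two sides at ωB97M-V/def2-TZVP//B3LYP-D3(BJ)/def2-SVP in the gas phase was 11.8 kcal/mol too high.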